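On seeing `c1ccc(cc1)C(Nc1cnn(c1N1CC[CH2:1][C@H](CC1)N)C)=O.c1cc2c(cc1)C([N:2]([O:4])C2=O)=O>>N[C@@H]1[CH:1]CCN(CC1)c1c(cnn1C)NC(=O)c1ccccc1.c12c(C([N:2](C2=O)[OH:4])=O)cccc1`, the forecaster thought that the oxygen radical of the phthalimide oxyl should remove H1 from C1. As drawn, the step is a hydrogen atom transfer to the phthalimide N-oxyl radical. The forecaster was given the drawings, the changing bonds, the method and what was asked, and no number. The forecaster reasoned that C1 would carry no radical-stabilising group of its own. It expected the amine nitrogen on the neighbouring carbon to offer no direct lone-pair help, and it thought the ring nitrogen too remote to help as well. The new centre should then be an ordinary secondary alkyl radical. The neighbouring amine should at most mildly disfavour attack by an electrophilic oxygen radical. The forecaster judged the bond formed at O4 to be distinctly weaker than the bond lost at C1, so the step should be uphill. That should mean a late transition state with H1 somewhat past the midpoint. The forecaster pictured C1-H1 substantially stretched and H1-O4 well formed. The flexible ring should help slightly on flattening at the radical centre. Polar charge transfer from the substrate to the electrophilic oxyl should help as well. Weak contacts between the partners should add a little to the climb. Loss of zero-point energy in the stretching bond should lower the barrier, while tightening of soft modes should raise the free energy by a similar or slightly smaller amount. The forecaster inferred one free energy barrier from these terms.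

The measure is gas-phase free energy (low modes treated after Grimme, 1 atm and 298 K), from the two partners' complex. Behind energies and coordinates stands a neural network potential, OrbMol v2. The potential imitates ωB97M-V with def2-TZVPD. A small network taught on like steps at the potential's target DFT level adjusted the electronic energies and left the geometries unchanged. The reactant holds a C1-H1 distance of 1.09 Å at the path's reactant end, and the saddle point has a C1-H1 length of 1.31 Å in the transition state. The forecast of 1.31 Å for C1-H1 turned out right to the printed digit. On the oxygen side, the computed saddle point shows an H1-O4 length of 1.25 Å at the saddle. The guess of 1.22 Å for H1-O4 turned out 0.03 Å too short. The product shows H1-O4 at 0.99 Å in the path's last minimum. For the N2-O4 bond, the three structures show N2-O4 measuring 1.25 Å at the reactant end of the path, an N2-O4 distance of 1.33 Å in the transition structure and an N2-O4 distance of 1.36 Å at the path's end. The step carries a 15.5 kcal/mol reaction energy between the two end minima, where the products remain together as one complex. The saddle point presents an activation barrier of 25.6 kcal/mol. The blind forecast of 17.0 kcal/mol for the barrier proved 8.6 kcal/mol too low. One conformer and arrangement of the partners was followed, and a lower one may exist. A hydrogen bond that is not drawn joins the former H1 to a nitrogen (three bonds from C1) at the end. A hydrogen bond that is not drawn joins a hydrogen on nitrogen that stays on its atom to a carbonyl oxygen (two bonds from N2) at all three points. The correction enters the electronic energy only, and the thermal terms are the potential's own.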